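In `CC/[C:7](C)=[S+:2]/[O-:9].CC(=O)[C:6]#[CH:1]>>CC[C@@:7]1(C)[S:2][O:9][C:6](C(C)=O)=[CH:1]1` the bonds to make are C7-C1 and O9-C6. As drawn, no bond breaks outright: C7-S2 drops to a single bond, and C1-C6 goes from the triple bond of the alkyne to a double bond. As drawn, from left to right, this step is a 1,3-dipolar cycloaddition of a sulfine (a thiocarbonyl oxide) to an alkyne.

Reading the two sides: C7 carries the ethyl and methyl groups and is bonded to S2, which carries O9, with a formal plus on S2 and a formal minus on O9. In the alkyne, C6 bears the acetyl group and C1 bears the terminal hydrogen. On the right, C7, S2, O9, C6 and C1 make a five-membered ring, with C1-C6 as its double bond and no formal charge left on S2 or O9. At the saddle point the reacting atoms form a ring of five atoms.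

The saddle point and the minima on both sides were optimised at B3LYP-D3(BJ)/def2-SVP in the gas phase. Every other level here is a single point on those geometries. Open questions: how high is the barrier, what is the reaction energy, and how far does each number differ from level to level?

Unless something else is named, an energy here is an electronic energy at B3LYP-D3(BJ)/def2-SVP in the gas phase, and a barrier is counted from the separated molecules. Start with the geometry's own level, where the calculation has a barrier of 9.1 kcal/mol in electronic energy above the separated molecules at B3LYP-D3(BJ)/def2-SVP in the gas phase. The step as a whole carries a reaction energy in electronic energy between the separate, relaxed molecules of the two sides at B3LYP-D3(BJ)/def2-SVP in the gas phase that comes to -65.1 kcal/mol.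

Now the first single point, and the saddle point comes with a barrier of 17.2 kcal/mol in electronic energy above the separated molecules at B3LYP/6-31G(d)//B3LYP-D3(BJ)/def2-SVP in the gas phase. Going from B3LYP-D3(BJ)/def2-SVP to B3LYP/6-31G(d)//B3LYP-D3(BJ)/def2-SVP, in electronic energy in the gas phase, raises the barrier, counted from the separated molecules, by 8.1 kcal/mol. The two sides of the step are separated by a reaction energy in electronic energy between the separate, relaxed molecules of the two sides at B3LYP/6-31G(d)//B3LYP-D3(BJ)/def2-SVP in the gas phase that comes to -55.8 kcal/mol.

What about the second single point? Here the step has a barrier of 8.5 kcal/mol in electronic energy above the separated molecules at PBE0-D3(BJ)/def2-SVP//B3LYP-D3(BJ)/def2-SVP in the gas phase. Going from B3LYP-D3(BJ)/def2-SVP to PBE0-D3(BJ)/def2-SVP//B3LYP-D3(BJ)/def2-SVP, in electronic energy in the gas phase, moves the barrier, counted from the separated molecules, by 0.6 kcal/mol, which counts as about the same. For the whole step, the entry is a reaction energy in electronic energy between the separate, relaxed molecules of the two sides at PBE0-D3(BJ)/def2-SVP//B3LYP-D3(BJ)/def2-SVP in the gas phase that comes to -72.1 kcal/mol.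

One single point remains, and the saddle point there has a barrier of 20.0 kcal/mol in electronic energy above the separated molecules at ωB97M-V/def2-TZVP//B3LYP-D3(BJ)/def2-SVP in the gas phase. Going from B3LYP-D3(BJ)/def2-SVP to ωB97M-V/def2-TZVP//B3LYP-D3(BJ)/def2-SVP, in electronic energy in the gas phase, raises the barrier, counted from the separated molecules, by 10.9 kcal/mol. Closing the set for the two sides is a reaction energy in electronic energy between the separate, relaxed molecules of the two sides at ωB97M-V/def2-TZVP//B3LYP-D3(BJ)/def2-SVP in the gas phase that comes to -52.7 kcal/mol.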